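`C[C:4](=[O:2])/[CH:1]=[CH:3]\[O:8][CH:9]=O>>C/[C:4]([O:2][CH:9]=O)=[CH:1]/[CH:3]=[O:8]`

`CC(C)(C)[C:9](=O)[O:8]/[CH:3]=[CH:1]\[C:4](C)=[O:2]>>CC(C)(C)[C:9](=O)[O:2]/[C:4](C)=[CH:1]\[CH:3]=[O:8]`

Read from left to right, both reactions drawn here are of one class: each is a 1,5-shift of an acyl group between the two oxygens of an enol ester of a 1,3-dicarbonyl compound.

One group separates the two structures: the hydrogen member has a hydrogen on C9, and the tert-butyl member has a tert-butyl group on C9. Everything else is drawn identically. Each reactant is an enol ester. C4 is a ketone carbon, double-bonded to O2 and carrying a methyl group. C4 is joined to C1, C1 is double-bonded to C3, and C3 carries O8. O8 links on to C9, the acyl carbon, which has its own carbonyl oxygen. The hydrogen member's reactant is a formate ester and the tert-butyl member's a pivalate ester.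

In both members, O2-C9 forms and O8-C9 breaks. In the chain, C4-C1 rises to a double bond, C3-O8 rises to a double bond, O2-C4 drops to a single bond and C1-C3 drops to a single bond. The changed group stands directly on a reacting atom: C9 takes up the new bond and loses the old one. Each product is an enol ester with the acyl group on O2: C4 carries its methyl group and is double-bonded to C1, and C3 is an aldehyde carbon double-bonded to O8.

The zero of both barriers is the reactant at its lowest located minimum; the energies at both levels rest on the geometries optimised at B3LYP-D3(BJ)/def2-SVP; the numbers compared are electronic energies in the gas phase; at 1.0 kcal/mol or less a gap counts as too close to call.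

At B3LYP/def2-SVP, the hydrogen member has a barrier of 15.1 kcal/mol and the tert-butyl member one of 16.3 kcal/mol: the hydrogen member has the lower one, by 1.2 kcal/mol.

At B3LYP-D3(BJ)/def2-SVP the calculation gives 14.5 kcal/mol for the hydrogen member and 13.9 kcal/mol for the tert-butyl member; with 0.6 kcal/mol between the two, the barriers are too close to call.

The change from B3LYP/def2-SVP to B3LYP-D3(BJ)/def2-SVP moves the hydrogen member's barrier by -0.6 kcal/mol and the tert-butyl member's by -2.4 kcal/mol; the gap, the tert-butyl member's barrier less the hydrogen member's, goes from +1.2 kcal/mol to -0.6 kcal/mol: a move of 1.8 kcal/mol.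

Among 311 counted pairs that 235 reactions of the class form, the median size of a barrier's move is 0.6 kcal/mol, that of a gap's move 0.2 kcal/mol; 1.0 kcal/mol or less holds for eight of ten gaps; the order that is called at B3LYP/def2-SVP, in 179 pairs, stands at B3LYP-D3(BJ)/def2-SVP in 159, is turned round in none and is too close to call in 20; the count holds this pair too.

When a further pair of the class is taken up, the gap at B3LYP-D3(BJ)/def2-SVP is estimated as the gap at B3LYP/def2-SVP, plus or minus 1.0 kcal/mol in eight cases of ten; the barriers themselves move at least twice as far: 0.6 kcal/mol in the median against 0.2 kcal/mol; the 1.0 kcal/mol comes from the spread of the gaps' moves and holds nothing of the error of either level.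

This pair's own move of the gap, 1.8 kcal/mol, lies beyond the 1.0 kcal/mol of eight in ten; and the order that is called at B3LYP/def2-SVP cannot be called at B3LYP-D3(BJ)/def2-SVP.

How often such an estimate holds was counted on some computed cases of the class; for further cases it may hold less often.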